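`C[C@H:1]1[S:2][CH:5]=[C:8]1F>>C/[CH:1]=[C:8](\F)[CH:5]=[S:2]`

`COc1ccc([C:8]2=[CH:5][S:2][C@@H:1]2C)cc1>>COc1ccc(/[C:8]([CH:5]=[S:2])=[CH:1]\C)cc1`

The two reactions shown share their class: either one, taken from left to right as drawn, is a four-electron ring opening of a 2H-thiete.

Both reactions share one skeleton of four ring atoms and one methyl group. Each left-hand side holds a four-membered ring of three carbon atoms and one sulfur atom, closed in the sequence C1, S2, C5, C8, with the methyl group on C1 and a double bond between C5 and C8. Each right-hand side holds an open chain of these four atoms, running from S2 through C5 and C8 to C1, with the methyl group at the C1 end. In both reactions the S2-C1 bond is gone on the right-hand side. S2-C5 rises to a double bond, and C8-C1 rises to a double bond. C5-C8 drops to a single bond. The two reactions differ in one group. In the fluoro member a fluorine atom is bonded to C8. In the 4-methoxyphenyl member a 4-methoxyphenyl group is bonded to C8 through one of its ring carbons, with the methoxy group on the ring carbon opposite. On each side of each reaction the group sits directly on C8, an atom whose bonds change, and C8 is bonded to both C1 and C5.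

A difference of 1.0 kcal/mol or less is too close to call; above that, the lower reaction energy is the more negative or less positive one; for both members the reaction energy is taken between the reactant and the product, each at its lowest located minimum, right-hand side less left-hand side; only the kind of energy changes; level and medium stay B3LYP-D3(BJ)/def2-SVP and the gas phase; reactants and products keep the structures optimised at B3LYP-D3(BJ)/def2-SVP, where their harmonic frequencies are computed as well; in the free energies the temperature is 298.15 K and each molecule is an ideal gas at 1 atm.

The fluoro member has a reaction energy of -10.3 kcal/mol in electronic energy, the 4-methoxyphenyl member one of -4.3 kcal/mol: the fluoro member is lower in reaction energy by 6.0 kcal/mol.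

The reaction energies in free energy are -11.7 kcal/mol (the fluoro member) and -5.4 kcal/mol (the 4-methoxyphenyl member): the fluoro member is lower in reaction energy by 6.3 kcal/mol.

The 4-methoxyphenyl member's reaction energy less the fluoro member's equals the energy of an exchange on paper, in which the 4-methoxyphenyl member's reaction runs forwards and the fluoro member's backwards.

As the kind of energy changes, the fluoro member's reaction energy shifts by -1.4 kcal/mol, the 4-methoxyphenyl member's by -1.1 kcal/mol; the difference was +6.0 kcal/mol and becomes +6.3 kcal/mol: a change of 0.3 kcal/mol.

In this class, where 87 pairs of 82 reactions are counted, by size, reaction energies shift by 0.7 kcal/mol in the median and differences change by 0.3 kcal/mol; eight in ten differences change by no more than 0.7 kcal/mol; ranking is possible in electronic energy for 64 pairs: in free energy the ranking comes out the same in 63, opposite in none, too close to call in 1; the pairs counted for the class include this pair.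

For a pair of the class that was not counted, estimate the difference in free energy by the one in electronic energy; eight times out of ten the two lie within 0.7 kcal/mol; the lower member stays the lower in 63 of 64 pairs that can be ranked; for a single reaction energy the median shift is 0.7 kcal/mol: at least twice a difference's 0.3 kcal/mol; agreement between the two settings is counted; the accuracy of the harmonic treatment is a separate matter.

The rule, applied to this pair, misses by 0.3 kcal/mol, within the 0.7 kcal/mol allowed; in electronic energy as in free energy, the lower reaction energy belongs to the fluoro member.

How often such an estimate holds was counted on some computed cases of the class; for further cases it may hold less often.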